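`Cl[c:9]1o[cH:8][cH:2][cH:6]1.C[N:3]=[O:1]`

The ring in which the bonds change has six atoms: C8, C2, C6 and C9 of a furan, then O1 and N3 of a nitroso group, and the approach of the two molecules along this path is exo. The furan is `Cl[c:9]1o[cH:8][cH:2][cH:6]1`, a five-membered ring of four carbons and one oxygen. C9 and C8 are the two carbons attached to that ring oxygen. C9 carries a chlorine and C8 a hydrogen; C6 stands next to C9 and C2 next to C8, and each of these two carries a hydrogen. The drawn double bonds join C9 to C6 and C2 to C8, and the four carbons make a conjugated chain with C9 and C8 as its ends. The partner is nitrosomethane, `C[N:3]=[O:1]`, in which N3 carries a methyl group and is double-bonded to O1.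

C8-N3 forms, joining the nitrogen to the hydrogen-bearing end of the chain. C9-O1 forms, joining the oxygen to the chlorine-bearing end. C8-C2 drops to a single bond, C6-C9 drops to a single bond, and N3-O1 drops to a single bond, while C2-C6 rises to a double bond. No bond breaks.

The product, `C[N:3]1[C@@H:8]2O[C@@:9](Cl)([CH:6]=[CH:2]2)[O:1]1`, is bicyclic, with C8 and C9 as its bridgeheads. Three bridges link them: the furan's oxygen, now a one-atom bridge; the two alkene carbons C2 and C6; and the nitrogen and oxygen N3 and O1. The chlorine stays on C9, which is now bonded to the chlorine, the bridging oxygen, O1 and C6, and carries no hydrogen. The hydrogen stays on C8, which is bonded to the bridging oxygen, N3 and C2. The methyl group stays on N3, in the bridge and next to C8.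

54 reactions that we have computed ourselves make up a card of this reaction's class: each, as drawn, a hetero-Diels-Alder reaction of a diene with a heterodienophile, each with a path that joins its two ends; all of them are computed here along the path that takes the exo approach, form pairings other than those of a cyclopentadiene, a furan, butadiene or a 1-substituted open-chain diene with an aliphatic aldehyde, and have 7 to 10 non-hydrogen atoms in all. Energies are electronic energies at ωB97M-V/def2-TZVP//B3LYP-D3(BJ)/def2-SVP in the gas phase; a barrier counts from the separated molecules. The card's barriers have a median of 22.3 kcal/mol; eight of ten lie between 19.9 kcal/mol and 29.4 kcal/mol. How far such an estimate carries, the members show: left out in turn and given the median of the others, they are missed by 2.8 kcal/mol on the mean; for 52% of them the estimate lies within two kcal/mol. Made without this reaction, the estimate is 22.3 kcal/mol. Calculated, the barrier is 22.3 kcal/mol. Against the card's middle eight tenths this barrier lies inside the span. The estimate came out exactly right, to the tenth; the card's mean error is 2.8 kcal/mol. At the saddle point, C8-N3 measures 1.74 Å to 2.08 Å in eight of ten of the card's reactions, 1.95 Å by the card's estimate and 1.75 Å in the calculation; C9-O1 measures 2.00 Å to 2.30 Å in eight of ten of the card's reactions, 2.19 Å by the card's estimate and 2.19 Å in the calculation. By how far its bonds have changed, this is a central transition state.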